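`COC(=O)O[C:3]1=[CH:6][CH:2]=[C:8](C)[CH2:4][S:10](=O)(=O)[CH2:1]1`

Which bonds change in the step drawn here, and how far and which way is its barrier corrected?

Both carbons bonded to the sulfur S10 are methylene groups, C4 and C1, and S10 itself carries two oxo oxygens, as the reaction shows: `COC(=O)O[C:3]1=[CH:6][CH:2]=[C:8](C)[CH2:4][S:10](=O)(=O)[CH2:1]1>>COC(=O)O[C:3](/[CH:6]=[CH:2]\[C:8](C)=[CH2:4])=[CH2:1].O=[S:10]=O`.

The step drawn here, read from left to right, is a cheletropic loss of sulfur dioxide from a 2,7-dihydrothiepine 1,1-dioxide to a hexa-1,3,5-triene whose middle double bond is cis along the chain.

The reactant's ring has seven members, six carbons and one sulfur. Next to C4 stands C8, which bears a methyl group and is doubly bonded to C2. Next to C1 stands C3, which bears the oxygen of a methyl carbonate group and is doubly bonded to C6. C2 and C6 each carry one hydrogen and are joined by a single bond, and this makes the stretch from C3 to C8 a diene whose two ends are the neighbours of the methylene carbons.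

Two bonds break, C4-S10 and C1-S10, and S10 departs with its two oxygens as sulfur dioxide, the second product. C4 and C1, each freed of sulfur, are the two methylene ends of an open chain of six carbons. In that chain C4-C8 rises to a double bond, C2-C6 rises to a double bond and C3-C1 rises to a double bond, while C8-C2 drops to a single bond and C6-C3 drops to a single bond.

Measured from the reactant at its lowest located minimum, the two barriers share one level, B3LYP-D3(BJ)/def2-SVP in the gas phase, which also gave geometries and harmonic frequencies; in this class one molecule passes through the saddle point. The energy that vibrations keep at absolute zero, the zero-point energy, differs between starting point and saddle point: that difference is added to the electronic barrier. In electronic energy the barrier is 22.5 kcal/mol, with zero-point energy 19.9 kcal/mol: this step's correction comes to -2.6 kcal/mol. Counted over 109 of the class's steps, the correction has a median of -2.7 kcal/mol; the middle four fifths reach from -3.0 kcal/mol to -2.5 kcal/mol; the step told here lies inside that range. Taking 2.7 kcal/mol off the electronic barrier of each of these steps gave the one with zero-point energy to within 0.3 kcal/mol in at least four cases in five: the margin to keep. Applied here the rule yields 19.8 kcal/mol, the calculation 19.9 kcal/mol; that leaves 0.1 kcal/mol, which is inside the margin. This step's electronic barrier is better taken from ωB97M-V/def2-TZVP, which on the same geometries gives 39.0 kcal/mol.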